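Next to the reacting atoms in `C=[CH:9][O:4][C:7](=O)[O:8]O>>O=[C:7]=[O:4].C=[CH:9][O:8]O` stand a vinyl group, whose C9 is joined to O4, a carbonyl oxygen on C7 and a hydroxyl group on O8. A carbon-oxygen bond forms, two carbon-oxygen bonds break and a carbon-oxygen single bond becomes a double bond: this pattern the step shares with the other members of its class, steps that start from one molecule, all from two public data sets, all recomputed at one level. Membership goes by the changing bonds and by which of them share an atom, not by what else the molecule bears; the largest member has 10 non-hydrogen atoms. The reactant, `C=[CH:9][O:4][C:7](=O)[O:8]O`, is one open-chain molecule with no formal charge. Its chain of reacting atoms runs C9, O4, C7, O8. C9 is the inner carbon of the vinyl group: it bears one hydrogen, O4 and a double bond to the methylene end. C7 bears three oxygens: the carbonyl oxygen, O4 and O8. Of the two singly bonded oxygens on C7, O4 carries the vinyl group and O8 the hydroxyl group, so a peroxide link runs from O8. The C9-O8 bond forms; C9-O4 and C7-O8 break. C7-O4 rises to a double bond. At the saddle point C9, O4, C7 and O8 form a ring of four atoms. One product, `O=[C:7]=[O:4]`, is carbon dioxide, in which C7 bears two double bonds, the new one to O4. The other, `C=[CH:9][O:8]O`, is a vinyl hydroperoxide, with the new C9-O8 bond joining the vinyl group to the peroxide link. In this class one molecule passes through the saddle point; its barriers here are measured from the minimum at the reactant end of the path, at B3LYP-D3(BJ)/def2-SVP, on that level's own geometries and harmonic frequencies, the gas ideal at 1 atm, 298.15 K. From electronic to Gibbs free energy a barrier adds three changes: zero-point energy, thermal enthalpy, and entropy times minus the temperature. A correction of -1.9 kcal/mol leads from this step's barrier of 61.2 kcal/mol in electronic energy to 59.3 kcal/mol in free energy. -2.1 kcal/mol is the median correction over 110 of the class's steps, and -3.4 kcal/mol to -0.9 kcal/mol holds four in five of them; the step told here lies inside that range. An estimate for a further step of the class: its electronic barrier with 2.1 kcal/mol taken off, give or take 1.3 kcal/mol; at least four counted steps in five bear that out. For this step the median correction gives 59.1 kcal/mol, the computed barrier 59.3 kcal/mol: a gap of 0.2 kcal/mol, inside the margin.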